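What can the drawing settle while no energy is yet on the table? Take the step as it stands: `C1CC1[N+:8](=[CH2:4])[O-:7].CN(C)C(=O)C[C:3]#[CH:6]>>CN(C)C(=O)C[C:3]1=[CH:6][O:7][N:8](C2CC2)[CH2:4]1`. On the left, N8 carries a cyclopropyl ring, the oxygen O7 and the methylene end C4; N8 bears the positive formal charge and O7 the negative one. In the other molecule, C6 is the terminal carbon with its hydrogen, and C3 carries a methylene group that leads on to the dimethylamide group.

The step drawn here, read from left to right, is a 1,3-dipolar cycloaddition of a nitrone to an alkyne.

The drawing also tells which bonds must change. Two bonds form, C4-C3 and O7-C6. C4-N8 drops to a single bond, and C3-C6 is drawn as a double bond in the product. The product holds a ring of five atoms.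

What the drawing leaves open is a number. How high is the barrier of this step? From which starting point is it counted, and how much does the answer depend on the method?

Any energy needs its terms stated: unless something else is named, an energy here is an electronic energy at ωB97M-V/def2-TZVP on geometries from B3LYP-D3(BJ)/def2-SVP in the gas phase and a barrier is counted from the separated molecules. On those terms, the saddle point of this step has a barrier that comes to 13.0 kcal/mol in electronic energy above the separated molecules at ωB97M-V/def2-TZVP//B3LYP-D3(BJ)/def2-SVP in the gas phase.

A sceptic asks next where that count begins. The same saddle point, in the calculation, also has a barrier that comes to 21.3 kcal/mol in electronic energy above the complex of the two partners at ωB97M-V/def2-TZVP//B3LYP-D3(BJ)/def2-SVP in the gas phase.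

How far apart do the two zeros lie at the level that produced the geometries? Counted from the complex of the two partners the barrier in electronic energy at B3LYP-D3(BJ)/def2-SVP in the gas phase is 10.3 kcal/mol higher than counted from the separated molecules. The depth of the complex is no sharp number here: in a double-zeta basis close partners borrow each other's basis functions, and that lowers both the complex and the transition state by a few kcal/mol against the separated molecules.

The zero is one choice, and the method is another. Hold the structures still and ask what happens when the energy alone is evaluated anew. With the saddle point and the minima on both sides kept as optimised at B3LYP-D3(BJ)/def2-SVP, the barrier in electronic energy above the separated molecules in the gas phase comes to 7.7 kcal/mol at B3LYP-D3(BJ)/def2-SVP, 14.7 kcal/mol at B3LYP/6-31G(d), 7.1 kcal/mol at B3LYP-D3(BJ)/6-31G(d), 12.8 kcal/mol at M06-2X/6-311+G(d,p) and 13.0 kcal/mol at ωB97M-V/def2-TZVP.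

What does each of these values amount to against the starting value? For the first comparison, going from B3LYP-D3(BJ)/def2-SVP to B3LYP/6-31G(d)//B3LYP-D3(BJ)/def2-SVP, in electronic energy in the gas phase, raises the barrier, counted from the separated molecules, by 7.0 kcal/mol. Next, going from B3LYP-D3(BJ)/def2-SVP to B3LYP-D3(BJ)/6-31G(d)//B3LYP-D3(BJ)/def2-SVP, in electronic energy in the gas phase, moves the barrier, counted from the separated molecules, by 0.6 kcal/mol: the two values count as about the same. For the third comparison, going from B3LYP-D3(BJ)/def2-SVP to M06-2X/6-311+G(d,p)//B3LYP-D3(BJ)/def2-SVP, in electronic energy in the gas phase, raises the barrier, counted from the separated molecules, by 5.1 kcal/mol.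

Where does the step lead?

The step ends with a reaction energy of -39.0 kcal/mol in electronic energy between the minima at the two ends of the path at ωB97M-V/def2-TZVP//B3LYP-D3(BJ)/def2-SVP in the gas phase.

The same step comes out with a reaction energy of -36.9 kcal/mol in electronic energy between the minima at the two ends of the path at B3LYP-D3(BJ)/def2-SVP in the gas phase.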